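The forecaster thought the carbon with the negative charge would be the end to watch in these two structures. The step as drawn is `C/[N+:8]([CH2-:1])=[CH:7]\[C:4](C)=O.CC[C:3]#[CH:6]>>CC[C:3]1=[CH:6][CH2:1][N:8](C)[C@H:7]1[C:4](C)=O`.

As drawn, from left to right, this step is a 1,3-dipolar cycloaddition of an azomethine ylide to an alkyne.

Partner A is `[CH2-:1]/[N+:8](C)=[CH:7]/[C:4](C)=O`, which bears C1, C4, C7 and N8, and partner B is `[CH:6]#[C:3]CC`, which bears C3 and C6.

In partner A the methylene end C1 carries the formal negative charge. N8 carries the formal positive charge and a methyl group, and it is doubly bonded to C7, which bears the acetyl group through C4. In partner B the triple bond joins the terminal carbon C6 to C3, which bears the ethyl group. Two bonds form, C7-C3 and C1-C6, and the product holds a five-membered ring of N8, C1, C6, C3 and C7, with C3 and C6 doubly bonded and C7-N8 now a single bond.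

The forecaster reasoned that the acetyl group would pull electron density out of the iminium part by conjugation. It concluded that C7 would be the electrophilic end of the ylide and C1 the nucleophilic end, which is probably the wrong way round, since the acetyl group stabilises negative charge on C7. The forecaster judged the alkyl-substituted alkyne a poor partner in a frontier sense. With no activating group on the alkyne, orbital matching should be modest. The forecaster guessed a figure for the barrier from that match.

The forecaster expected the two new bonds to differ at the transition state. C1-C6 should be the shorter since it would link what the forecaster took to be the most nucleophilic ylide carbon to the terminal alkyne carbon. C7-C3 should trail since it would join the acetyl-bearing carbon to the ethyl-bearing one. The forecaster pictured both distances as still stretched well beyond those of finished bonds. It also expected the alkyne to be only slightly bent. The transition state should then look like the reactants and lie early.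

Now the calculation. The path has a single stage. Start with the bond from the methylene end: the optimised saddle point has C1-C6 at 2.25 Å at the transition state. The forecast of 2.25 Å for C1-C6 proved exactly right, which counts as a hit. The bond at the acetyl-bearing end appears as C7-C3 at 2.56 Å. The forecast of 2.45 Å for C7-C3 proved 0.11 Å too short, which counts as a hit. For scale, the finished ring has C1-C6 at 1.50 Å at the product end of the path and C7-C3 at 1.53 Å.

A second measure comes from the electrons, and by bond order is meant the Wiberg bond order in the IAO basis, by charge the IAO charge, at B3LYP-D3(BJ)/def2-SVP. The two new bonds appear with C1-C6 with a bond order of 0.30 at the transition state and C7-C3 with a bond order of 0.19. C1-C6 has covered 29% of the way to its product bond order, and C7-C3 has covered 19% of the way to its product bond order. On average the two forming bonds stand at 24% of their change in bond order, with a synchronicity of 0.80 at the transition state. Among the neighbouring bonds stand C3-C6 with a bond order of 2.57 at the transition state, C7-C4 with a bond order of 1.18 and C1-N8 with a bond order of 1.38. The blind forecast that the transition state would be early holds: the transition state is early.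

Between the partners, partner A has given up 0.07 e of charge at the transition state, and partner B has taken up 0.07 e of charge at the transition state.

Energies come next. The setting, unless another is named: electronic energy, M06-2X/def2-TZVP//B3LYP-D3(BJ)/def2-SVP, the gas phase, with a barrier measured from the separated molecules. For the frontier orbitals, the gap from the HOMO of partner A to the LUMO of partner B at B3LYP-D3(BJ)/def2-SVP, 6.3 eV, is larger than the gap from the HOMO of partner B to the LUMO of partner A at B3LYP-D3(BJ)/def2-SVP, 5.8 eV. Bending the two molecules into their saddle-point shapes has a price: the electronic distortion energy of partner A at B3LYP-D3(BJ)/def2-SVP in the gas phase, 7.9 kcal/mol, and that of partner B, 8.8 kcal/mol, are about the same. Set against it is an electronic interaction energy of -14.5 kcal/mol between the two distorted partners at the transition state at B3LYP-D3(BJ)/def2-SVP in the gas phase. Once the ring is closed, the calculation arrives at a reaction energy that comes to -69.5 kcal/mol between the separate, relaxed molecules of the two sides, in electronic energy at M06-2X/def2-TZVP//B3LYP-D3(BJ)/def2-SVP in the gas phase.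

A first figure for the climb is a barrier of 2.1 kcal/mol above the separated molecules, in electronic energy at B3LYP-D3(BJ)/def2-SVP in the gas phase. The second figure is a barrier of 6.0 kcal/mol above the separated molecules, in electronic energy at M06-2X/def2-TZVP//B3LYP-D3(BJ)/def2-SVP in the gas phase. The blind forecast of 14.0 kcal/mol for the barrier in electronic energy above the separated molecules at M06-2X/def2-TZVP//B3LYP-D3(BJ)/def2-SVP in the gas phase proved 8.0 kcal/mol too high.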